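We begin with the ring of six reacting atoms at the saddle point of this step: `N#C[C:4]([CH:6]=[CH2:1])=[CH2:5].COC[CH:3]=[S:8]>>COC[C@@H:3]1[CH2:5][C:4](C#N)=[CH:6][CH2:1][S:8]1`. Going round it on the board, we pass C1, C6, C4, C5, C3 and S8, and the calculation calls its shape exo, with the methoxymethyl group as the reference. As drawn, from left to right, this step is a hetero-Diels-Alder reaction of a diene with a thiocarbonyl compound. The diene `N#C[C:4]([CH:6]=[CH2:1])=[CH2:5]` brings four of those atoms: C1 and C5 are its methylene ends, C6 is the inner carbon bearing hydrogen, and C4 carries the cyano group. The thiocarbonyl compound `COC[CH:3]=[S:8]` brings the other two, C3, which carries the methoxymethyl group, and S8. Two bonds form, C5-C3 and C1-S8. In the product `COC[C@@H:3]1[CH2:5][C:4](C#N)=[CH:6][CH2:1][S:8]1`, C3-S8 drops to a single bond, C5-C4 drops to a single bond, C6-C1 drops to a single bond and C4-C6 rises to a double bond.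

We find the saddle point and the minima on both sides by optimising at B3LYP-D3(BJ)/def2-SVP, and every other level here is a single point on those geometries. What barrier stands over these structures, what reaction energy lies between the two sides, and how far do those numbers differ from level to level? What follows is electronic energy at B3LYP-D3(BJ)/def2-SVP in the gas phase, with each barrier counted from the separated molecules, wherever nothing else is named. The calculation finds a barrier that comes to 2.0 kcal/mol above the separated molecules, in electronic energy at B3LYP-D3(BJ)/def2-SVP in the gas phase. For the two sides of the step it gives a reaction energy of -46.5 kcal/mol between the separate, relaxed molecules of the two sides, in electronic energy at B3LYP-D3(BJ)/def2-SVP in the gas phase.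

Now we leave the structures as they are. A single point on them yields a barrier that comes to 11.3 kcal/mol above the separated molecules, in electronic energy at B3LYP/6-31G(d)//B3LYP-D3(BJ)/def2-SVP in the gas phase. Between the two sides it gives a reaction energy of -37.7 kcal/mol between the separate, relaxed molecules of the two sides, in electronic energy at B3LYP/6-31G(d)//B3LYP-D3(BJ)/def2-SVP in the gas phase. How large is the shift against the geometry's own level? From B3LYP-D3(BJ)/def2-SVP to B3LYP/6-31G(d)//B3LYP-D3(BJ)/def2-SVP the barrier, counted from the separated molecules, rises by 9.3 kcal/mol; both barriers are in electronic energy in the gas phase.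

We take the same structures to our last level, ωB97X-D/6-311+G(d,p). This second single point yields a barrier that comes to 9.2 kcal/mol above the separated molecules, in electronic energy at ωB97X-D/6-311+G(d,p)//B3LYP-D3(BJ)/def2-SVP in the gas phase. For the two sides we read a reaction energy of -47.4 kcal/mol between the separate, relaxed molecules of the two sides, in electronic energy at ωB97X-D/6-311+G(d,p)//B3LYP-D3(BJ)/def2-SVP in the gas phase. And the shift against the geometry's own level? From B3LYP-D3(BJ)/def2-SVP to ωB97X-D/6-311+G(d,p)//B3LYP-D3(BJ)/def2-SVP the barrier, counted from the separated molecules, rises by 7.2 kcal/mol; both barriers are in electronic energy in the gas phase.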